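`O=[N+]([O-])/[CH:3]=[CH:1]/[CH:7]=[CH2:2].CC(=O)[C:4](C)=[CH2:5]`

Put yourself in the forecaster's seat, with nothing but the two drawings. The forecaster thought at once of a nitro-bearing four-carbon chain adding across the double bond of a methyl-bearing ketone. The forecaster reasoned that both molecules are drained of electrons, one by its nitro group and the other by its carbonyl group. The usual help from pairing a giver with a taker would therefore be missing, and the barrier was expected to be high for a ring closure of this kind. The forecaster argued that C4, which carries an acetyl group and a methyl group, should find it hard to reach C3 beside the nitro group. What of the two new bonds? The forecaster mistook C2, which the nitro group makes the electrophilic end, for the end of the chain most ready to give electrons, and it thought C5 the end of the ketone most ready to take them. The contact between C2 and C5 was expected to be the tighter one at the saddle point, and the contact between C3 and C4 was expected to stay open. The forecaster pictured both molecules already bent toward the ring, so it guessed a central transition state.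

Now let us name things properly: partner A is `[CH2:2]=[CH:7]/[CH:1]=[CH:3]/[N+](=O)[O-]`, which bears C1, C2, C3 and C7, and partner B is `[CH2:5]=[C:4](C)C(C)=O`, which bears C4 and C5. As drawn, C2-C5 forms and C3-C4 forms, and the product is a ring of six atoms with one double bond left in it, between C1 and C7.

Where do the atoms stand at the saddle point? For the unsubstituted ends, the optimised structure has a C2-C5 distance of 2.02 Å at the transition state. The forecast of 2.10 Å for C2-C5 came out 0.08 Å too long, which counts as a hit. Turn to the substituted ends, where you find a C3-C4 distance of 2.69 Å. On that distance, the forecast of 2.60 Å for C3-C4 came out 0.09 Å too short, which counts as a hit.

How far have the bonds come? A word on terms: by bond order is meant the Wiberg bond order in the IAO basis, by charge the IAO charge, at B3LYP-D3(BJ)/def2-SVP. In the calculation, C2-C5 has made 48% of its change in bond order at the transition state, while C3-C4 has made 17% of its change in bond order. Averaged, the two forming bonds have made 33% of their change in bond order on average. As to the place of the saddle point on the path, the blind forecast that the transition state would be central does not hold: the saddle point is early.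

What does it cost to bend each molecule, and what comes back? You need the convention for energies here: barriers are counted from the separated molecules; unless something else is named they are given in free energy (harmonic, 1 M), in the gas phase, at ωB97M-V/def2-TZVP//B3LYP-D3(BJ)/def2-SVP. Bending takes 18.0 kcal/mol of electronic energy to distort partner A into its transition-state shape at B3LYP-D3(BJ)/def2-SVP in the gas phase. The other molecule needs 12.0 kcal/mol of electronic energy to distort partner B into its transition-state shape at B3LYP-D3(BJ)/def2-SVP in the gas phase. Against these stands an electronic interaction energy of -23.9 kcal/mol between the two distorted partners at the transition state at B3LYP-D3(BJ)/def2-SVP in the gas phase.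

How high is the climb, then? The computed answer is a barrier of 29.7 kcal/mol in free energy (harmonic, 1 M) above the separated molecules at ωB97M-V/def2-TZVP//B3LYP-D3(BJ)/def2-SVP in the gas phase. The blind forecast of 33.0 kcal/mol for the barrier in free energy (harmonic, 1 M) above the separated molecules at ωB97M-V/def2-TZVP//B3LYP-D3(BJ)/def2-SVP in the gas phase came out 3.3 kcal/mol too high.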